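Which bonds have to be made and broken in `COC(=O)[c:4]1nc[cH:2][n:8][n:7]1.[CH:1]#[CH:5]>>COC(=O)[c:4]1nc[cH:2][cH:5][cH:1]1.[N:8]#[N:7]`, and which molecules stand on each side of it? As drawn, from left to right, this step is a Diels-Alder reaction of a triazine or pyridazine with an alkyne in which dinitrogen leaves in the same kinetic step. From the saddle point the path followed at this level leads down to the aromatic ring and dinitrogen and passes the bicyclic adduct's geometry without stopping at a minimum. Two bonds form, C4-C1 and C2-C5, and two break, C4-N7 and N8-C2. On the left stand two molecules. One is the methyl ester of a triazine carboxylic acid, a six-membered ring of three nitrogen and three carbon atoms. The other is ethyne, two carbon atoms joined by a triple bond. On the right stand the methyl ester of a pyridine carboxylic acid, a six-membered ring of one nitrogen and five carbon atoms, and dinitrogen. At the reacting atoms of the triazine, C4 carries the methyl ester group, C2 carries one hydrogen, and N7 and N8 carry no substituent. C1 and C5 carry one hydrogen each. C4 and C2 are opposite each other in the triazine ring, with N7 and N8 as the ring atoms between them on one side. In the pyridine, C1 and C5 are the ring atoms between the same two carbons on that side. N7 and N8 share a ring bond in the triazine and a triple bond in dinitrogen. C1-C5 is the triple bond of ethyne on the left and a ring bond of the pyridine on the right. Both reaction energies are taken between the separate, relaxed molecules of the two sides, the reactant side's energy being taken off the product side's; the geometries, the harmonic frequencies and the energies all come from one level, B3LYP-D3(BJ)/def2-SVP in the gas phase; throughout this class two molecules become two others. This step has an electronic reaction energy of -107.3 kcal/mol; with zero-point energy it stands at -105.2 kcal/mol: a correction of +2.1 kcal/mol. The correction is a change in zero-point energy, the energy that every vibration keeps even at absolute zero: the product side's less the reactant side's. Across all classes, over 2,071 computed steps in which two molecules become two others (none larger than 23 non-hydrogen atoms), the correction has a median of +1.2 kcal/mol, and four in five lie between -0.2 kcal/mol and +1.8 kcal/mol; for a step whose class is not counted, that gives: electronic reaction energy plus 1.2 kcal/mol, margin 1.4 kcal/mol. A step run backwards has the opposite correction, though, so that estimate holds only for steps like those counted. In this class by itself 156 steps are counted: a median correction of +1.0 kcal/mol, with four in five from +0.6 kcal/mol to +1.4 kcal/mol; this step's own correction lies over that range. The finer rule puts the reaction energy with zero-point energy of a further step of the class at its electronic reaction energy plus 1.0 kcal/mol, margin 0.4 kcal/mol, as far as that range reaches from the median; neither margin says how accurate a reaction energy is at this level: each measures the spread of the correction. Here the rule by the count of molecules yields -106.1 kcal/mol and the calculation -105.2 kcal/mol: a gap of 0.9 kcal/mol, inside that rule's margin of 1.4 kcal/mol. The class's rule yields -107.3 kcal/mol plus 1.0 kcal/mol, that is -106.3 kcal/mol, and leaves 1.1 kcal/mol to the computed -105.2 kcal/mol: outside the class's margin of 0.4 kcal/mol; of the two the rule by the count of molecules lands nearer.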